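Which groups sit on the reacting atoms of `N#C[C:1]1(C#N)[CH2:4][N:5]1c1ccc(OC(F)(F)F)cc1>>N#C[C-:1](C#N)[N+:5](c1ccc(OC(F)(F)F)cc1)=[CH2:4]`? C1 carries two cyano groups, each joined to it through its carbon. C4 is a methylene carbon with two hydrogens and no other substituent. N5 carries an aryl group: a benzene ring with a trifluoromethoxy group at the position para to the nitrogen.

As drawn, from left to right, this step is a ring opening of an aziridine to an azomethine ylide.

What does the reactant look like around its ring? C1, C4 and N5 close a three-membered ring of two carbons and one nitrogen. N5 has three single bonds, to C1, to C4 and to the aryl group, and it bears no hydrogen. C1 has four neighbours: C4, N5 and the two cyano carbons. No atom of this molecule has a formal charge.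

Which bonds change? Both bonds that change sit at C4. C1-C4 breaks. N5-C4 rises to a double bond. No atom gains a new neighbour: N5 keeps its single bond to C1 and its aryl group, C1 keeps both cyano groups, and C4 keeps its two hydrogens.

What is new in the product? The ring is gone, and an open chain runs from the methylene end C4 through N5 to C1. C4 is now doubly bonded to N5, which bears a formal positive charge. C1 now has three neighbours and bears a formal negative charge.

Barriers from the reactant at its lowest located minimum, in electronic energy, in the gas phase, on geometries optimised at B3LYP-D3(BJ)/def2-SVP. At B3LYP-D3(BJ)/def2-SVP this step's barrier is 24.5 kcal/mol, at ωB97M-V/def2-TZVP 32.7 kcal/mol: a move by +8.2 kcal/mol. Its class, 57 steps computed alike, has a median of +8.1 kcal/mol for that change, with eight of ten from +7.3 kcal/mol to +8.3 kcal/mol: this step lies inside that span. In eight of ten or more of these steps the class's median, added to the barrier at B3LYP-D3(BJ)/def2-SVP, gave the barrier at ωB97M-V/def2-TZVP to within 0.8 kcal/mol: on a next step of the class computed alike allow for that much. For this step the sum is 32.6 kcal/mol and the barrier at ωB97M-V/def2-TZVP 32.7 kcal/mol: 0.1 kcal/mol apart, within the allowance.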